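`CC[C@@:3]1(c2ccc(C(C)=O)cc2)[CH2:1][C:9](=O)[O:4]1>>CC[C:3](c1ccc(C(C)=O)cc1)=[CH2:1].O=[C:9]=[O:4]`

`CC[C@@:3]1(C2CC2)[CH2:1][C:9](=O)[O:4]1>>CC[C:3](C1CC1)=[CH2:1].O=[C:9]=[O:4]`

Read from left to right, both reactions drawn here are of one class: each is a loss of carbon dioxide from a beta-lactone ([2+2] cycloreversion to an alkene).

The single change between the two structures is the group on C3. The 4-acetylphenyl member carries a benzene ring there, with an acetyl group para to the point of attachment; the cyclopropyl member carries a three-membered carbon ring, joined through one of its ring carbons. Nothing else in the two reactants differs. Each reactant is a beta-lactone, with a four-membered ring of three carbons and one oxygen. Around the ring run C3, C1, C9 and O4, with O4 closing back onto C3. C1 is a methylene carbon, C9 is the carbonyl carbon, which also bears an oxygen outside the ring, and O4 is the ring oxygen. Besides C1 and O4, C3 bears an ethyl group and the changed group. In both reactions, C1-C9 and C3-O4 break in the same step. C1-C3 rises to a double bond, and O4-C9 rises to a double bond. The changed group sits directly on a reacting atom: C3 is one end of the breaking bond C3-O4 and one end of C1-C3. In the 4-acetylphenyl member, the benzene ring separates the acetyl group from C3. Each reaction gives two products: carbon dioxide, made up of C9, O4 and the carbonyl oxygen, and an alkene with a methylene end at C1 and, at C3, the ethyl group and the changed group.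

Both kinds of energy are asked on one set of geometries, optimised at B3LYP-D3(BJ)/def2-SVP, with the harmonic frequencies from there; at 1.0 kcal/mol or less a gap counts as too close to call; the zero of both barriers is the reactant at its lowest located minimum; all barriers here come from one level, B3LYP-D3(BJ)/def2-SVP, in the gas phase; to get the zero-point-corrected energy, the harmonic vibrations' zero-point energy is added to the electronic energy.

In electronic energy, the 4-acetylphenyl member has a barrier of 32.9 kcal/mol and the cyclopropyl member one of 31.4 kcal/mol, a gap of 1.5 kcal/mol with the cyclopropyl member as the lower.

For the 4-acetylphenyl member the barrier in the zero-point-corrected energy is 30.9 kcal/mol, for the cyclopropyl member it is 29.1 kcal/mol: the cyclopropyl member has the lower one, by 1.8 kcal/mol.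

The barriers move by -2.0 kcal/mol for the 4-acetylphenyl member and by -2.3 kcal/mol for the cyclopropyl member between electronic energy and the zero-point-corrected energy; the cyclopropyl member's barrier less the 4-acetylphenyl member's makes a gap of -1.5 kcal/mol before the change and of -1.8 kcal/mol after, a move of 0.3 kcal/mol.

Across 196 counted pairs of 106 reactions in this class, a barrier's move has a median size of 2.5 kcal/mol, a gap's move one of 0.2 kcal/mol, and eight of ten gaps move by no more than 0.3 kcal/mol; among the 151 pairs with a called gap in electronic energy the order is the same in the zero-point-corrected energy for 145, the other way round for none and too close to call for 6; this pair is one of those counted.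

With a further pair of the class in view, take the gap in electronic energy as the estimate of the gap in the zero-point-corrected energy, usually to within 0.3 kcal/mol; the barriers themselves move at least twice as far: 2.5 kcal/mol in the median against 0.2 kcal/mol; these numbers are on the change of the kind of energy alone, not on how true the harmonic treatment is.

This pair's own move of the gap, 0.3 kcal/mol, lies within the 0.3 kcal/mol of eight in ten; and the order stands: the lower barrier is the cyclopropyl member's in electronic energy and in the zero-point-corrected energy.

How often such an estimate holds was counted on some computed cases of the class; for further cases it may hold less often.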